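I start with the drawing: `CO[C:1](C)=[C:8]=O.Fc1ccc([CH:4]=[O:7])cc1>>CO[C@:1]1(C)[C:8](=O)[O:7][C@H:4]1c1ccc(F)cc1`. C1 carries a methoxy group and a methyl group. C1 is double-bonded to C8, and C8 is double-bonded to its own oxygen. C8 carries no other group. On the other side, C4 carries one hydrogen and a benzene ring with fluorine in the para position. C4 is double-bonded to O7.

The step drawn here, read from left to right, is a [2+2] cycloaddition of a ketene with a carbonyl compound to a beta-lactone.

I track bonds by number from here on, and the charges are IAO charges and the bond orders are of Wiberg's kind, in the IAO basis.

Now the bookkeeping. Two bonds form: C1-C4 and C8-O7. The drawn product holds a four-membered ring. I walk round it: C1, C4, O7, C8, and back to C1. C1-C8 drops to a single bond. C4-O7 drops to a single bond. C1 keeps its methoxy and methyl groups. C4 keeps its hydrogen and its ring. C8 keeps its own oxygen and takes on O7 as a second oxygen.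

Two things stay open for me: the place of the transition state and the order of the bonds. I need a scale for the climb: the level is B3LYP-D3(BJ)/def2-SVP in the gas phase and the energies are given in electronic energy, unless something else is named; a barrier is counted from the complex of the two partners.

Where does the transition state lie? The transition state comes at 19% of the stretch of the path in which the bonds change. I look at C1-C4 and C8-O7 there. 19% into the stretch of the path in which the bonds change, the electronic energy at B3LYP-D3(BJ)/def2-SVP in the gas phase stands at 17.9 kcal/mol above the complex of the two partners; C1-C4 is 2.67 Å long (bond order 0.14), C8-O7 is 1.83 Å long (0.39). The climb for this step comes out as a barrier in electronic energy above the complex of the two partners at B3LYP-D3(BJ)/def2-SVP in the gas phase that comes to 17.9 kcal/mol. Beside it stands a barrier in electronic energy above the complex of the two partners at ωB97M-V/def2-TZVP//B3LYP-D3(BJ)/def2-SVP in the gas phase that comes to 21.7 kcal/mol.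

Which of the two new bonds has come further at the transition state? At the transition state, C8-O7 is further along than C1-C4. And how far have the two come by bond order? The two forming bonds have made 26% of their change in bond order at the transition state, on average: by that measure (under 40% early, over 60% late) it is early; where it lies on the way, in per cent of the stretch, is another measure.

Next I take the whole stretch. Do C8-O7 and C1-C4 change together or one after the other? Along the path C8-O7 changes before C1-C4. I put a marker on each of the two bonds. C8-O7 reaches half of its change at 24% of the stretch of the path in which the bonds change, and C1-C4 reaches half of its change at 58% of that stretch. Along the path the bonds change in one stage.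

I stay with C1-C4 and C8-O7 and move on along the path. 76% into the stretch of the path in which the bonds change, the electronic energy at B3LYP-D3(BJ)/def2-SVP in the gas phase stands at 1.7 kcal/mol below the complex of the two partners; C1-C4 is 1.95 Å long (bond order 0.65), C8-O7 is 1.39 Å long (0.96). At 76% of that stretch the path is not yet at its end: the energy there lies 27.1 kcal/mol above the minimum at the product end of the path. For the whole step I take a reaction energy in electronic energy between the minima at the two ends of the path at B3LYP-D3(BJ)/def2-SVP in the gas phase that comes to -28.8 kcal/mol.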